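`O=[S:6]1(=O)[CH2:8][CH:7]=[C:4](F)[C@H:5]1c1ccccc1>>O=[S:6]=O.F/[C:4]([CH:7]=[CH2:8])=[CH:5]/c1ccccc1`

`O=[S:6]1(=O)[CH2:8][CH:7]=[C:4](Cl)[C@H:5]1c1ccccc1>>O=[S:6]=O.Cl/[C:4]([CH:7]=[CH2:8])=[CH:5]/c1ccccc1`

The two reactions drawn here belong to one class: read from left to right, each is a cheletropic loss of sulfur dioxide from a 3-sulfolene to a diene.

What stays the same in the fluoro member and the chloro member is the frame: each reactant is a five-membered ring of one sulfur and four carbons, with one carbon-carbon double bond in it. The sulfur, S6, carries two oxygens and is bonded to the methylene carbon C8 and to the ring carbon C5, which bears a phenyl group and is drawn as a stereocentre. Between these two carbons lie C7 and C4, joined by the ring double bond. Two bonds break in both reactions, C8-S6 and C5-S6, and S6 departs with its two oxygens. No new link between separate atoms forms. Within the carbon chain, C8-C7 rises to a double bond, C4-C5 rises to a double bond, and C7-C4 drops to a single bond. The one group that is changed stands on C4: a fluorine atom in the fluoro member, a chlorine atom in the chloro member. C4 belongs to neither breaking bond; it is bonded directly to C5, next to one of the two carbons that part from sulfur, and lies two bonds from S6. The products of each reaction are sulfur dioxide and an open-chain diene, with a terminal methylene at C8, the halogen on C4 and the phenyl group on C5.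

A gap is called only where it is larger than 1.0 kcal/mol; the kind of energy and the level stay the same throughout: electronic energy, at B3LYP-D3(BJ)/def2-SVP; one set of geometries, from the gas phase, serves both media; either member's barrier starts from the reactant at its lowest located minimum. For the fluoro member the barrier in the gas phase is 18.8 kcal/mol, for the chloro member it is 19.9 kcal/mol, a gap of 1.1 kcal/mol with the fluoro member as the lower. The fluoro member comes to a barrier of 20.2 kcal/mol in a conductor-like polarizable continuum model of acetonitrile, the chloro member to one of 21.6 kcal/mol; the gap is 1.4 kcal/mol, and the lower barrier is the fluoro member's. Going from the gas phase to the conductor-like model of acetonitrile, the barrier of the fluoro member moves by +1.4 kcal/mol, that of the chloro member by +1.7 kcal/mol; the gap, the chloro member's barrier less the fluoro member's, goes from +1.1 kcal/mol to +1.4 kcal/mol: a move of 0.3 kcal/mol. Across 397 counted pairs of 293 reactions in this class, the median size of a barrier's move is 0.9 kcal/mol, that of a gap's move 0.7 kcal/mol; 1.5 kcal/mol or less holds for eight of ten gaps; among the 225 pairs with a called gap in the gas phase the order is the same in the conductor-like model of acetonitrile for 173, the other way round for 1 and too close to call for 51; this pair is among those counted. Where a further pair of the class comes in, carry the gap over from the gas phase to the conductor-like model of acetonitrile unchanged and allow 1.5 kcal/mol, which covers eight cases of ten; a single barrier moves further, though by less than twice as much: 0.9 kcal/mol in the median against 0.7 kcal/mol; what is counted is how the change of medium carries through a pair, not the error of the continuum model. With 0.3 kcal/mol, the move of this pair's gap lies within the 1.5 kcal/mol that eight of ten keep; and the order stands: the lower barrier is the fluoro member's in the gas phase and in the conductor-like model of acetonitrile.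

How often such an estimate holds was counted on some computed cases of the class; for further cases it may hold less often.

Outside that comparison, on the same geometries, the more reliable ωB97M-V/def2-TZVP gives gas-phase barriers of 33.6 kcal/mol for the fluoro member and 34.7 kcal/mol for the chloro member.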